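I start at the reactant end, with every bond still as drawn. One partner is `[CH2:2]=[N+:1]=[N-:5]`. It is a chain of three atoms: the methylene carbon C2, the central nitrogen N1 with a formal positive charge, and the terminal nitrogen N5 with a formal negative charge. The other partner is `COC(=O)C1=CC(=O)[CH:6]=[CH:8]C1=O`. It is a six-membered ring with two ketone groups and two ring double bonds. One of these double bonds carries the methyl ester group. The other is C6-C8, and each of its carbons carries a hydrogen. C8 stands next to the ketone carbon that is bonded to the ester-bearing carbon. C6 stands next to the other ketone carbon.

Now the product, `COC(=O)C1=CC(=O)[C@H:6]2[CH2:2][N:1]=[N:5][C@H:8]2C1=O`. I read off what has to happen. C2-C6 forms. N5-C8 forms. C6-C8 drops to a single bond. C2-N1 drops to a single bond. N1 and N5 remain joined by a double bond in the drawing, and the formal charges are gone. A new five-membered ring is fused to the six-membered one. The ester-bearing double bond is untouched.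

The reacting atoms are C2, N1, N5, C8 and C6, and at the transition state they form a ring of five atoms.

My questions are these. Where on the path does the transition state lie? How high is it? Do the bonds change in one go or in separate stages? How long are the two new bonds at the top, and how long near the product end?

I need two conventions before any number. On energies, unless something else is named, an energy here is an electronic energy at B3LYP-D3(BJ)/def2-SVP in the gas phase, and a barrier is counted from the complex of the two partners. On bonding, by bond order is meant the Wiberg bond order in the IAO basis.

I take the stages question as my starting point. The calculation finds that along the path the bonds change in one stage. I commit to that and move on.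

Next I look for the top of the path. I watch the two gaps, C2 to C6 and N5 to C8. In the computed path, at 44% of the stretch of the path in which the bonds change the electronic energy at B3LYP-D3(BJ)/def2-SVP in the gas phase is 14.4 kcal/mol above the complex of the two partners, with C2-C6 at 2.13 Å (bond order 0.40), N5-C8 at 2.34 Å (0.27). As for the position, judged by how far the bond changes have come, the transition state is early.

That point is the saddle, so I can state the height. The path's own level has a barrier in electronic energy above the complex of the two partners at B3LYP-D3(BJ)/def2-SVP in the gas phase that comes to 14.4 kcal/mol. A single-point energy on the same geometries yields a barrier in electronic energy above the complex of the two partners at ωB97M-V/def2-TZVP//B3LYP-D3(BJ)/def2-SVP in the gas phase that comes to 14.8 kcal/mol.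

I go on toward the product end. What to look at now is the same pair of contacts, and where the energy stands relative to the complex. Close to the end of the stretch, at 96% of the stretch of the path in which the bonds change the electronic energy at B3LYP-D3(BJ)/def2-SVP in the gas phase is 12.1 kcal/mol below the complex of the two partners, with C2-C6 at 1.57 Å (bond order 0.94), N5-C8 at 1.68 Å (0.84).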